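Picture what the forecaster had on the desk: two drawn reactants, one drawn product, the list of bonds that change, and the question. What was missing? Every computed length, every bond order, every energy. You can put yourself in the same seat.

The reactants are `[CH2:9]=[CH2:2]` and `C=[C:5]=[N:7][CH2:4]N`, and the single product is `C=[C:5](/[N:7]=[CH:4]\N)[CH2:2][CH3:9]`. Read the drawings side by side. C2-C5 forms and C9-H4 forms, while C4-H4 breaks. In the reactant C5 and N7 share a double bond, and in the product that bond is drawn single. C4-N7 rises to a double bond, and C2-C9 drops to a single bond. Count the reacting atoms and you find C2, C9, H4, C4, N7 and C5, so the transition state has a ring of six atoms.

How did the forecaster get from there to a barrier? The forecaster reasoned that a hydrogen shift of this type onto a plain alkene would by itself be costly. It thought that the central carbon of the cumulated unit was high in energy and that its rehybridisation should release much energy. The forecaster argued that the amino group on C4 should weaken the bond to the migrating hydrogen and should stabilise the new carbon-nitrogen double bond. Against this, the forecaster judged that ethylene would be a poor nucleophile toward C5 and a poor acceptor for the hydrogen. It also assumed that the functional would give rather low barriers. From these weights the forecaster inferred a barrier below that of the plain case.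

And the look of the transition state? The forecaster expected an early one, since it expected the step to release much energy. The bond from C4 to the hydrogen should then be only moderately stretched, and the distance from the hydrogen to C9 should still be long.

Bond orders (Wiberg, IAO basis) and IAO charges are ours, at B3LYP-D3(BJ)/def2-SVP on the geometries of the RGD1 data set. The saddle point and the energies are that set's own: electronic energies at B3LYP-D3/TZVP in the gas phase, each side as the set optimised it, each molecule on its own. The set assigned the saddle point to this reaction with a trained classifier, and it reports no path followed from it at a DFT level.

Take the hydrogen as your entry to the geometry. The optimised saddle point has C9-H4 at 1.49 Å at the transition state. On that distance, the forecast of 1.50 Å for C9-H4 came out 0.01 Å too long, which counts as a hit. What about the bond that the hydrogen leaves? The same structure shows C4-H4 at 1.28 Å. The forecast of 1.27 Å for C4-H4 came out 0.01 Å too short, which counts as a hit. The carbon-carbon contact completes the ring, with C2-C5 at 2.16 Å.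

Lengths of different kinds of bond are awkward to set against each other, and shares of the change in bond order serve you here. For the two forming bonds, C9-H4 has made 37% of its change in bond order, and C2-C5 has made 38% of its change in bond order. For the breaking one, C4-H4 has made 40% of its change in bond order. Across the three, the three forming and breaking bonds have made 38% of their change in bond order on average. As to where the saddle point stands between the two sides: the blind forecast that the transition state would be early holds: the transition state is early.

Now the energies. The product side comes out with a -44.4 kcal/mol reaction energy. For the way back you find a reverse barrier above the product that comes to 69.7 kcal/mol. How high is the forward climb? The calculation gives a 25.3 kcal/mol barrier above the separate reactants. Set beside that figure, the blind forecast of 25.0 kcal/mol for the barrier came out 0.3 kcal/mol too low, which counts as a hit.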